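`C[C:7](=O)[CH2:3]N/[C:2](C)=[N:5]/O`

Student: How far does the barrier of this step shift between two kinds of calculation, and what should I allow for on a next step of its kind?

Tutor: On the drawing, C7 carries a ketone oxygen and a methyl group, C3 is a methylene carbon between C7 and an amine nitrogen, and C2 carries a methyl group, that same nitrogen and a double bond to N5, which bears a hydroxyl group: `C[C:7](=O)[CH2:3]N/[C:2](C)=[N:5]/O>>C[C:7](=O)[N:5](O)[C@@:2]1(C)N[CH2:3]1`. In this step, as in every member of its class, a carbon-carbon bond forms, a carbon-nitrogen bond forms, a carbon-carbon bond breaks and a carbon-nitrogen double bond becomes a single bond; the members are steps that start from one molecule, all from a public data set and recomputed here. Of a structure only the changing bonds, and which of them have an atom in common, decide on membership; 10 non-hydrogen atoms is the largest member's size. The reactant is one open-chain molecule, an amidoxime with a ketone in its side chain. C3-C7 breaks, which parts the ketone carbon from the methylene carbon. C3-C2 forms and closes an aziridine, a ring of three atoms made up of C2, C3 and the amine nitrogen. C7-N5 forms in the same step and makes N5 an amide nitrogen bearing the acetyl group and the hydroxyl group, and C2-N5 drops to a single bond, which leaves C2 a ring carbon bearing N5 and the methyl group. At the saddle point, C2, C3, C7 and N5 make up a ring of four atoms. Barriers from the minimum at the reactant end of the path, in electronic energy, in the gas phase, on geometries optimised at B3LYP-D3(BJ)/def2-SVP. +0.5 kcal/mol: by so much this step's barrier moves from M06-2X/def2-TZVP, 70.4 kcal/mol, to ωB97M-V/def2-TZVP, 70.9 kcal/mol. Its class, 101 steps computed alike, has a median of +0.7 kcal/mol for that change, with eight of ten from -1.2 kcal/mol to +2.2 kcal/mol: this step lies inside that span. A median move of +0.7 kcal/mol is less than the scatter around it: the allowance counts for more than the median; take the barrier at M06-2X/def2-TZVP of a next step computed alike and add the median of its class; the barrier at ωB97M-V/def2-TZVP should lie within 1.9 kcal/mol of that: eight of ten or more of the counted steps lay inside. This step's own barriers, 70.4 kcal/mol at M06-2X/def2-TZVP and 70.9 kcal/mol at ωB97M-V/def2-TZVP, differ by 0.5 kcal/mol; with the median added the sum reads 71.1 kcal/mol and misses by 0.2 kcal/mol: within the allowance. This step belongs to the 101 steps counted.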